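How high is the barrier of this step, when one saddle point can be quoted as several numbers?

Start with the drawing: `CC(C)[C:4]([CH:5]=[CH2:2])=[N+:7]=[N-:6]>>CC(C)[C:4]1=[CH:5][CH2:2][N:6]=[N:7]1`. On C4 sit an isopropyl group and the diazo group, with N7 bonded to C4 and N6 at the far end. Also on C4 stands the vinyl group, with C5 attached to C4 and C2 as its methylene end. The product as drawn holds a five-membered ring. The new bond C2-N6 closes that ring, C4-C5 rises to a double bond, C2-C5 drops to a single bond and C4-N7 drops to a single bond. As drawn, from left to right, this step is a 1,5-electrocyclisation of a vinyldiazo compound to a 3H-pyrazole.

From these structures the forecaster reasoned that a rotation about C4-C5 would be all that was needed. The forecaster argued that the new bond would form easily in a five-membered ring. The forecaster judged the isopropyl group to be mostly a spectator. The forecaster inferred its barrier from these points. It expected the step to release energy. The forecaster reasoned that the lost alkene pi bond would be paid back by the new carbon-nitrogen bond and a conjugated azo-ene system.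

Now for the numbers, and first their convention: what follows is electronic energy at ωB97M-V/def2-TZVP on geometries from B3LYP-D3(BJ)/def2-SVP in the gas phase wherever nothing else is named, with each barrier counted from the reactant at its lowest located minimum. For this saddle point the calculation finds a barrier in electronic energy above the reactant at its lowest located minimum at ωB97M-V/def2-TZVP//B3LYP-D3(BJ)/def2-SVP in the gas phase that comes to 24.8 kcal/mol. The blind forecast of 16.0 kcal/mol for the barrier in electronic energy above the reactant at its lowest located minimum at ωB97M-V/def2-TZVP//B3LYP-D3(BJ)/def2-SVP in the gas phase came out 8.8 kcal/mol too low.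

That is the bare electronic figure, so let us walk through the other kinds of energy. Zero-point vibration comes in with a barrier in electronic energy with zero-point energy above the reactant at its lowest located minimum at ωB97M-V/def2-TZVP//B3LYP-D3(BJ)/def2-SVP in the gas phase that comes to 23.7 kcal/mol. Enthalpy comes next, with a barrier in enthalpy above the reactant at its lowest located minimum at ωB97M-V/def2-TZVP//B3LYP-D3(BJ)/def2-SVP in the gas phase that comes to 23.1 kcal/mol. Free energy then brings a barrier in free energy (harmonic, 1 atm) above the reactant at its lowest located minimum at ωB97M-V/def2-TZVP//B3LYP-D3(BJ)/def2-SVP in the gas phase that comes to 24.2 kcal/mol. Treating the low modes differently leads to a barrier in free energy (low modes after Grimme, 1 atm) above the reactant at its lowest located minimum at ωB97M-V/def2-TZVP//B3LYP-D3(BJ)/def2-SVP in the gas phase that comes to 24.3 kcal/mol.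

The standard state of a free energy for dissolved molecules is the reference concentration at which each species is counted. Switching to it gives a barrier in free energy (harmonic, 1 M) above the reactant at its lowest located minimum at ωB97M-V/def2-TZVP//B3LYP-D3(BJ)/def2-SVP in the gas phase that comes to 24.2 kcal/mol.

Now keep the geometries and change the method. Keeping the structures of the saddle point and of the minima on both sides as B3LYP-D3(BJ)/def2-SVP gave them, the barrier in electronic energy above the reactant at its lowest located minimum in the gas phase is 25.3 kcal/mol at B3LYP-D3(BJ)/def2-SVP, 23.6 kcal/mol at B3LYP-D3(BJ)/6-31G(d), 25.8 kcal/mol at ωB97X-D/6-311+G(d,p), 26.6 kcal/mol at ωB97X-D/def2-SVP and 24.8 kcal/mol at ωB97M-V/def2-TZVP.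

One further change remains to be made. Going from the gas phase to the SMD (solvation model based on density) continuum model of acetonitrile at B3LYP-D3(BJ)/def2-SVP, in electronic energy, lowers the barrier, counted from the reactant at its lowest located minimum, by 1.1 kcal/mol. Going from the gas phase to the SMD (solvation model based on density) continuum model of toluene at B3LYP-D3(BJ)/def2-SVP, in electronic energy, moves the barrier, counted from the reactant at its lowest located minimum, by 0.7 kcal/mol, which counts as about the same.

So where does the step lead? The step ends with a reaction energy of -16.9 kcal/mol in electronic energy between the minima at the two ends of the path at ωB97M-V/def2-TZVP//B3LYP-D3(BJ)/def2-SVP in the gas phase. The last figure is a reaction energy of -16.4 kcal/mol in electronic energy between the separate, relaxed molecules of the two sides at ωB97M-V/def2-TZVP//B3LYP-D3(BJ)/def2-SVP in the gas phase. The blind forecast of -19.0 kcal/mol for the reaction energy in electronic energy between the separate, relaxed molecules of the two sides at ωB97M-V/def2-TZVP//B3LYP-D3(BJ)/def2-SVP in the gas phase came out 2.6 kcal/mol too low.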